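`[Cl:3][C:4][Cl:1].CC(C)(C)OC[C:5]#[CH:8]`

Two chlorine atoms, Cl1 and Cl3, sit on the reacting carbon C4 of the carbene, and a methylene group carrying a tert-butoxy group sits on C5 of the alkyne, whose other reacting carbon, C8, bears one hydrogen: `[Cl:3][C:4][Cl:1].CC(C)(C)OC[C:5]#[CH:8]>>CC(C)(C)OC[C:5]1=[CH:8][C@:4]1([Cl:3])[Cl:1]`. The step drawn here, read from left to right, is an addition of a singlet carbene to an alkyne (a cyclopropene forms). The left side holds two separate molecules. The carbene is `[Cl:3][C:4][Cl:1]`, in which the two chlorine atoms are the sole bonded neighbours of C4. The alkyne `[CH:8]#[C:5]COC(C)(C)C` is an ether: its oxygen stands between the tert-butyl group and the methylene carbon joined to C5. The right side holds one molecule, `CC(C)(C)OC[C:5]1=[CH:8][C:4]1([Cl:3])[Cl:1]`. Two bonds are new there, C4-C8 and C4-C5, and no bond drawn on the left is gone. These two bonds close a three-membered ring of C4, C5 and C8. C8-C5 is a triple bond in the alkyne and a double bond in this ring. C4 has four bonded neighbours in the product, Cl1, Cl3, C5 and C8, and carries no hydrogen. Each of the two alkene carbons has three bonded neighbours: the methylene carbon is the third on C5, and the hydrogen is the third on C8. One set of geometries, optimised at B3LYP-D3(BJ)/def2-SVP, serves both levels; the energies are electronic, in the gas phase; a reaction energy is the difference between the separate, relaxed molecules of the two sides. From M06-2X/def2-TZVP to ωB97M-V/def2-TZVP this step's reaction energy goes from -71.3 kcal/mol to -68.5 kcal/mol; the shift is +2.8 kcal/mol. Among the 239 steps counted for this class, the same change of level shifts the reaction energy by +2.7 kcal/mol in the median, by +1.9 kcal/mol to +3.4 kcal/mol in eight of ten; this step is among those counted and lies inside that span. For a further step of this class, the reaction energy at ωB97M-V/def2-TZVP is estimated as the one at M06-2X/def2-TZVP plus 2.7 kcal/mol, allowing 0.8 kcal/mol, as far as that span reaches from the median; what the margin covers is the shift's spread among the counted steps, not the error of either level. On this step: -71.3 kcal/mol plus 2.7 kcal/mol gives -68.6 kcal/mol; the calculation at ωB97M-V/def2-TZVP has -68.5 kcal/mol, a gap of 0.1 kcal/mol, inside the margin.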